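Start with what is drawn. The ring of `CO[C:2]1=[CH:1]C[CH:4]=[CH:5]1` carries a methoxy group on C2, and C1 is the neighbouring ring carbon, joined to C2 by a double bond. C4 is the other end of the diene, double-bonded to C5, which is joined to C2. The aldehyde `[O:6]=[CH:9]CC(F)F` has its carbonyl carbon C9 double-bonded to O6, and C9 also carries a chain that ends in two fluorines. The whole change is `CO[C:2]1=[CH:1]C[CH:4]=[CH:5]1.FC(F)C[CH:9]=[O:6]>>CO[C:2]1=[CH:5][C@H:4]2C[C@@H:1]1[O:6][C@H:9]2CC(F)F`.

As drawn, from left to right, this step is a hetero-Diels-Alder reaction of a diene with a heterodienophile.

Two bonds form: C4-C9 and C1-O6. C5-C2 rises to a double bond. C4-C5 drops to a single bond, C2-C1 drops to a single bond, and C9-O6 drops to a single bond. At the transition state the reacting atoms form a ring of six atoms, and the path is endo.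

The forecaster reasoned that the methoxy group pushed electron density onto C1. That pairing was thought to be awkward, since C1 would have to bond to the electron-rich oxygen while C9 would bond to the less activated C4. The forecaster argued that the difluoroethyl chain would help attack at C9 a little through induction. The forecaster reasoned that the flat ring would keep the entropic and geometric penalty modest. The barrier should then stand somewhat above that for an all-carbon dienophile on this diene.

For the reaction energy, the forecaster reasoned that trading two pi bonds for two sigma bonds would release energy. It thought the bridged product and the loss of a strong carbon-oxygen pi bond would take some of that back. The enol ether left in the product should compensate in part. The step should then be moderately exothermic and less so than with an all-carbon dienophile.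

The setting, unless another is named: electronic energy, ωB97M-V/def2-TZVP//B3LYP-D3(BJ)/def2-SVP, the gas phase, with a barrier measured from the separated molecules.

The calculation arrives at a barrier of 20.9 kcal/mol at ωB97M-V/def2-TZVP//B3LYP-D3(BJ)/def2-SVP in the gas phase, in electronic energy, above the separated molecules.

The blind forecast of 27.0 kcal/mol for the barrier in electronic energy above the separated molecules at ωB97M-V/def2-TZVP//B3LYP-D3(BJ)/def2-SVP in the gas phase proved 6.1 kcal/mol too high.

Zero-point energy is the vibrational energy that a molecule keeps even in its lowest state. With that term included, the climb comes to a barrier of 23.2 kcal/mol at ωB97M-V/def2-TZVP//B3LYP-D3(BJ)/def2-SVP in the gas phase, in electronic energy with zero-point energy, above the separated molecules. Enthalpy gives a barrier of 22.4 kcal/mol at ωB97M-V/def2-TZVP//B3LYP-D3(BJ)/def2-SVP in the gas phase, in enthalpy, above the separated molecules. Free energy brings a barrier of 36.4 kcal/mol at ωB97M-V/def2-TZVP//B3LYP-D3(BJ)/def2-SVP in the gas phase, in free energy (harmonic, 1 atm), above the separated molecules. A separate treatment of the low modes gives a barrier of 37.2 kcal/mol at ωB97M-V/def2-TZVP//B3LYP-D3(BJ)/def2-SVP in the gas phase, in free energy (low modes after Grimme, 1 atm), above the separated molecules. A change of standard state leaves a barrier of 34.5 kcal/mol at ωB97M-V/def2-TZVP//B3LYP-D3(BJ)/def2-SVP in the gas phase, in free energy (harmonic, 1 M), above the separated molecules. The same change with the low modes treated apart leaves a barrier of 35.3 kcal/mol at ωB97M-V/def2-TZVP//B3LYP-D3(BJ)/def2-SVP in the gas phase, in free energy (low modes after Grimme, 1 M), above the separated molecules.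

So far every count has started from one zero. Moving that zero gives a barrier of 28.3 kcal/mol at ωB97M-V/def2-TZVP//B3LYP-D3(BJ)/def2-SVP in the gas phase, in electronic energy, above the complex of the two partners. Its free-energy counterpart is a barrier of 31.5 kcal/mol at ωB97M-V/def2-TZVP//B3LYP-D3(BJ)/def2-SVP in the gas phase, in free energy (harmonic, 1 atm), above the complex of the two partners.

How far apart do the two zeros lie? Counted from the complex of the two partners the barrier in electronic energy at B3LYP-D3(BJ)/def2-SVP in the gas phase is 10.2 kcal/mol higher than counted from the separated molecules. Keep basis-set superposition in mind: with a double-zeta basis, partners that sit close use each other's basis functions, so the complex and the saddle point both come out a few kcal/mol too low relative to the separated molecules.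

Now to where the step leads. The path ends at a -4.0 kcal/mol reaction energy at ωB97M-V/def2-TZVP//B3LYP-D3(BJ)/def2-SVP in the gas phase, in electronic energy, between the minima at the two ends of the path. The geometry method shows a 0.5 kcal/mol reaction energy at B3LYP-D3(BJ)/def2-SVP in the gas phase, in electronic energy, between the minima at the two ends of the path. The two free sides show a -15.2 kcal/mol reaction energy at ωB97M-V/def2-TZVP//B3LYP-D3(BJ)/def2-SVP in the gas phase, in electronic energy, between the separate, relaxed molecules of the two sides.

The blind forecast of -14.0 kcal/mol for the reaction energy in electronic energy between the separate, relaxed molecules of the two sides at ωB97M-V/def2-TZVP//B3LYP-D3(BJ)/def2-SVP in the gas phase proved 1.2 kcal/mol too high, which counts as a hit.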